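The question is what the transition state of `C1CC[CH:6]=[N+:1]([O-:2])C1.COC(=O)OC[C:9]#[CH:8]>>COC(=O)OC[C:9]1=[CH:8][C@H:6]2CCCC[N:1]2[O:2]1` looks like and how much energy it takes to reach it. The forecaster could see the structures and the bonds that change, and it could see no computed energy, length or bond order. Everything it concluded had to come from the drawing.

The step drawn here, read from left to right, is a 1,3-dipolar cycloaddition of a nitrone to an alkyne.

Partner A is `[O-:2][N+:1]1=[CH:6]CCCC1`, which bears N1, O2 and C6, and partner B is `[CH:8]#[C:9]COC(=O)OC`, which bears C8 and C9. Partner A is a six-membered ring in which N1 carries O2 and is joined to C6 by a double bond. Partner B ends in a triple bond between C8 and C9. C8 carries a hydrogen, and C9 carries the methylene group that leads to the carbonate. In the product, C6-C8 and O2-C9 are the two new bonds, and C6-N1 drops to a single bond. A five-membered ring of O2, N1, C6, C8 and C9 now shares the N1-C6 edge with the six-membered ring, and C8 and C9 keep a double bond between them.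

The forecaster reasoned that the alkyne was not strongly activated. It judged that the barrier should sit in the normal range for a nitrone adding to a simple alkyne, and it thought the ring of partner A would help a little by holding the nitrone in a reactive geometry. The forecaster expected a strongly exothermic step because two pi bonds would be traded for two sigma bonds and a ring. From this it concluded that the transition state should resemble the separated molecules more than the product and should count as early. C6-C8 and O2-C9 were both expected to remain long at that point.

Now the calculation. The optimised transition state has a single imaginary frequency of 400i cm-1, and the path has a single stage. At this saddle point the structure has a C6-C8 distance of 2.13 Å at the transition state. The forecast of 2.20 Å for C6-C8 proved 0.07 Å too long, which counts as a hit. The second forming bond stands at an O2-C9 distance of 2.10 Å. The forecast of 2.35 Å for O2-C9 proved 0.25 Å too long. The product has a C6-C8 distance of 1.51 Å at the product end of the path and an O2-C9 distance of 1.36 Å.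

How far have the bonds come? The bond orders are of Wiberg's kind, in the IAO basis and the charges are IAO charges, at B3LYP-D3(BJ)/def2-SVP. The optimised structure shows a C6-C8 bond order of 0.38 at the transition state and an O2-C9 bond order of 0.31. Within the old framework it shows a C6-N1 bond order of 1.35, a C8-C9 bond order of 2.46 and an O2-N1 bond order of 1.22. C6-C8 has made 38% of its change in bond order, and O2-C9 has made 30% of its change in bond order. On average the two forming bonds stand at 34% of their change in bond order, with a synchronicity of 0.87 at the transition state. The blind forecast that the transition state would be early holds: this is an early transition state.

Between the partners, partner A has given up 0.08 e of charge at the transition state, and partner B has taken up 0.08 e of charge at the transition state.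

That leaves the energy. What follows is electronic energy at ωB97M-V/def2-TZVP on geometries from B3LYP-D3(BJ)/def2-SVP in the gas phase, with each barrier counted from the separated molecules, wherever nothing else is named. Across the whole step the calculation gives a reaction energy of -51.2 kcal/mol at ωB97M-V/def2-TZVP//B3LYP-D3(BJ)/def2-SVP in the gas phase, in electronic energy, between the separate, relaxed molecules of the two sides. As for the frontier orbitals, the gap from the HOMO of partner A to the LUMO of partner B at B3LYP-D3(BJ)/def2-SVP, 5.9 eV, is smaller than the gap from the HOMO of partner B to the LUMO of partner A at B3LYP-D3(BJ)/def2-SVP, 7.2 eV. Distortion comes next: the electronic distortion energy of partner B at B3LYP-D3(BJ)/def2-SVP in the gas phase, 10.7 kcal/mol, is smaller than that of partner A, 13.7 kcal/mol. The distorted partners then meet with an electronic interaction energy of -19.6 kcal/mol between the two distorted partners at the transition state at B3LYP-D3(BJ)/def2-SVP in the gas phase. The 13.7 kcal/mol of electronic energy to distort partner A, the 10.7 kcal/mol of electronic energy to distort partner B and the electronic interaction energy of -19.6 kcal/mol between them add up to the barrier of 4.8 kcal/mol in electronic energy above the separated molecules at B3LYP-D3(BJ)/def2-SVP in the gas phase. The answer to the energy question is a barrier of 9.4 kcal/mol at ωB97M-V/def2-TZVP//B3LYP-D3(BJ)/def2-SVP in the gas phase, in electronic energy, above the separated molecules. The blind forecast of 17.0 kcal/mol for the barrier in electronic energy above the separated molecules at ωB97M-V/def2-TZVP//B3LYP-D3(BJ)/def2-SVP in the gas phase proved 7.6 kcal/mol too high.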